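`C[C:8](C)(N[C:5](N)=[O:4])[C:2](=O)O`

The bonds to make and break all lie among C8, C5, C2 and O4 in `C[C:8](C)(N[C:5](N)=[O:4])[C:2](=O)O>>C[C:8]1(C)N[C@:5]1(N)[O:4][C:2](=O)O`. What changes in this step is this: a carbon-carbon bond forms, a carbon-oxygen bond forms, a carbon-carbon bond breaks and a carbon-oxygen double bond becomes a single bond; the class of this step holds steps that start from one molecule, taken from two public data sets and computed anew, that share one pattern of such changes with it. In the steps of one class the same bonds change and the same ones share an atom; the members have at most 10 non-hydrogen atoms.

The reactant is one molecule that holds a carboxylic acid and a urea. C8 carries two methyl groups, the urea nitrogen and the carboxyl carbon C2. C2 has a carbonyl oxygen and a hydroxyl group beside its bond to C8. C5 is the urea carbon: it has a double bond to O4, an amino group, and the nitrogen that links it to C8. In the chain, C8 and C5 stand one nitrogen apart, and O4 is the terminal oxygen of the urea.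

C8-C2 breaks, which takes the carboxyl carbon off C8. C2-O4 forms, which puts that carbon on the urea oxygen. C8-C5 forms between the two carbons on either side of the nitrogen, and C5-O4 drops to a single bond. At the saddle point the reacting atoms C8, C5, O4 and C2 form a ring of four atoms.

New in the product is a three-membered ring of C8, C5 and the nitrogen. C8 now bears C5 in the place of C2. C5 now has four different neighbours, O4 among them by a single bond, and is drawn as a stereocentre. O4 links C5 to C2, and with its carbonyl oxygen and hydroxyl group C2 is now the carbon of a monoester of carbonic acid.

On geometries from B3LYP-D3(BJ)/def2-SVP throughout: electronic energies in the gas phase, with barriers from the minimum at the reactant end of the path. The barrier of this step: 88.1 kcal/mol at B3LYP/def2-SVP; 88.4 kcal/mol at B3LYP-D3(BJ)/def2-SVP; the move, +0.3 kcal/mol. Among the 119 steps of its class computed alike the median move is -0.1 kcal/mol; between -1.0 kcal/mol and +0.4 kcal/mol lie eight of ten: this step lies inside that span. In the median the class hardly moves, by -0.1 kcal/mol: what matters is the allowance; the barrier at B3LYP-D3(BJ)/def2-SVP of a next step computed alike is estimated by its barrier at B3LYP/def2-SVP with the class's median added, give or take 0.9 kcal/mol: eight of ten or more of the counted steps lay inside. This step itself: 88.1 kcal/mol at B3LYP/def2-SVP against 88.4 kcal/mol at B3LYP-D3(BJ)/def2-SVP, 0.3 kcal/mol apart; with the median added 88.0 kcal/mol, 0.4 kcal/mol apart: within the allowance; here the barrier at B3LYP/def2-SVP taken as it is lies nearer than the sum. This step belongs to the 119 steps counted.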